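`F/[CH:6]=[CH:7]/[CH:5]=[CH2:3].c1cc(C[CH:1]=[O:2])ccn1`

If I swap the group on C6 of the diene, what happens to the barrier of its ring closure with the aldehyde, and what else moves with it?

Let us begin with the drawing and read it slowly, taking the fluoro member as our example: `F/[CH:6]=[CH:7]/[CH:5]=[CH2:3].c1cc(C[CH:1]=[O:2])ccn1>>F[C@H:6]1[CH:7]=[CH:5][CH2:3][O:2][C@H:1]1Cc1ccncc1`. The aldehyde partner in all five members is `[O:2]=[CH:1]Cc1ccncc1`. Its carbon, C1, carries one hydrogen and a methylene link to a pyridine ring, and its oxygen, O2, is bonded to C1 alone. The diene is a chain of four carbons, which the labels call C6, C7, C5 and C3 in that sequence. C7 and C5 carry one hydrogen each, and C3 is a methylene end in every member. C6 is the other end of the chain, and this is the one place where the members differ. In the fluoro member a fluorine sits directly on it. For the other members, compare the dienes as drawn: the chloro member has `C=C/C=C/Cl`, the methyl member has `C=C/C=C/C`, the hydrogen member has `C=CC=C`, and the trifluoromethyl member has `C=C/C=C/C(F)(F)F`.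

So the varied group stands on a reacting atom itself, and it is worth sorting the members by the atom that joins that group to C6. In the fluoro and chloro members this atom is a halogen. In the methyl and trifluoromethyl members it is a carbon, carrying three hydrogens in the one and three fluorines in the other. In the hydrogen member it is simply a hydrogen, and C6 is a methylene end just as C3 is.

Now look at what all five members share. Two bonds form, C6-C1 and C3-O2, and nothing leaves either molecule. The reacting atoms form a ring of six atoms at the transition state, with C7 and C5 completing it alongside C6, C1, O2 and C3. C1-O2 drops to a single bond. C6-C7 drops to a single bond, C5-C3 drops to a single bond, and C7-C5 rises to a double bond. In each product except that of the hydrogen member, the varied group and the methylene link stand on neighbouring ring atoms, C6 and C1.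

That leaves your question open in two parts. How high is the barrier for each member? And which other quantity moves from member to member along with it? Keep the grouping by attached atom in mind as the numbers arrive.

Before any energy, here is the convention we will use: energies are given in electronic energy at ωB97M-V/def2-TZVP//B3LYP-D3(BJ)/def2-SVP in the gas phase and a barrier is counted from the separated molecules, unless something else is named. Start with the two halogen members. In the calculation, the barrier in electronic energy above the separated molecules at ωB97M-V/def2-TZVP//B3LYP-D3(BJ)/def2-SVP in the gas phase for the fluoro member, 23.9 kcal/mol, and that for the chloro member, 23.1 kcal/mol, are about the same. For the methyl diene, the calculation finds a barrier of 23.9 kcal/mol in electronic energy above the separated molecules at ωB97M-V/def2-TZVP//B3LYP-D3(BJ)/def2-SVP in the gas phase for the methyl member. For the two remaining dienes, the barrier in electronic energy above the separated molecules at ωB97M-V/def2-TZVP//B3LYP-D3(BJ)/def2-SVP in the gas phase for the trifluoromethyl member, 22.3 kcal/mol, is lower than that for the hydrogen member, 23.7 kcal/mol. All of these lie within a range of 1.6 kcal/mol between the lowest and the highest value of the barrier in electronic energy above the separated molecules at ωB97M-V/def2-TZVP//B3LYP-D3(BJ)/def2-SVP in the gas phase in the series.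

Now take one other quantity at a time, beginning with the energy of the whole reaction. What does each ring closure come to, from the separate molecules to the product? We keep the same sequence of members. The fluoro ring closes with a reaction energy of -30.0 kcal/mol in electronic energy between the separate, relaxed molecules of the two sides at ωB97M-V/def2-TZVP//B3LYP-D3(BJ)/def2-SVP in the gas phase for the fluoro member. The chloro diene comes in with a reaction energy of -29.8 kcal/mol in electronic energy between the separate, relaxed molecules of the two sides at ωB97M-V/def2-TZVP//B3LYP-D3(BJ)/def2-SVP in the gas phase for the chloro member. The methyl diene has a reaction energy of -27.5 kcal/mol in electronic energy between the separate, relaxed molecules of the two sides at ωB97M-V/def2-TZVP//B3LYP-D3(BJ)/def2-SVP in the gas phase for the methyl member. The diene with the methylene end at C6 shows a reaction energy of -29.3 kcal/mol in electronic energy between the separate, relaxed molecules of the two sides at ωB97M-V/def2-TZVP//B3LYP-D3(BJ)/def2-SVP in the gas phase for the hydrogen member. The trifluoromethyl diene stands at a reaction energy of -28.3 kcal/mol in electronic energy between the separate, relaxed molecules of the two sides at ωB97M-V/def2-TZVP//B3LYP-D3(BJ)/def2-SVP in the gas phase for the trifluoromethyl member.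

Set these values beside the barriers and read them yourself, one member at a time.

Next, go to the top of the climb. What do the two forming bonds look like there? The optimised structures have C6-C1 at 2.03 Å and C3-O2 at 2.04 Å at the transition state of the fluoro member and C6-C1 at 2.08 Å and C3-O2 at 1.99 Å at the transition state of the chloro member. Next come C6-C1 at 2.05 Å and C3-O2 at 2.01 Å at the transition state of the methyl member and C6-C1 at 2.02 Å and C3-O2 at 2.07 Å at the transition state of the hydrogen member. Then comes C6-C1 at 2.08 Å and C3-O2 at 1.99 Å at the transition state of the trifluoromethyl member.

Length is one measure of a forming bond, and bond order is another. For this second measure, bond orders are Wiberg bond orders in the IAO basis, at B3LYP-D3(BJ)/def2-SVP. How much of its change has each new bond made by the saddle point? Again we go through the members in the same sequence. C6-C1 has made 47% of its change in bond order at the transition state of the fluoro member, and C3-O2 has made 36% of its change in bond order. C6-C1 has made 46% of its change in bond order at the transition state of the chloro member, and C3-O2 has made 39% of its change in bond order. C6-C1 has made 49% of its change in bond order at the transition state of the methyl member, and C3-O2 has made 38% of its change in bond order. C6-C1 has made 50% of its change in bond order at the transition state of the hydrogen member, and C3-O2 has made 35% of its change in bond order. C6-C1 has made 47% of its change in bond order at the transition state of the trifluoromethyl member, and C3-O2 has made 39% of its change in bond order.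

One last question remains for the whole family: where on the path does the saddle point sit? In the calculation, the transition state is central in all five members.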